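`CC[N+:4](=[CH2:8])[O-:7].C[C:1]([N+](=O)[O-])=[CH2:3]`

How far does the group on N4 move the barrier of this ring closure?

Start with the ethyl member, `CC[N+:4](=[CH2:8])[O-:7].C[C:1]([N+](=O)[O-])=[CH2:3]>>CC[N:4]1[CH2:8][C@:1](C)([N+](=O)[O-])[CH2:3][O:7]1`. The two molecules are `[CH2:8]=[N+:4]([O-:7])CC` and `[CH2:3]=[C:1](C)[N+](=O)[O-]`. C1 carries the methyl and nitro groups, C3 is the bare methylene end of the alkene, C8 is the methylene on N4, and O7 hangs on N4 too. Two bonds form, C8-C1 and O7-C3, and the reacting atoms make a ring of five atoms at the transition state. In the same step C8-N4 drops to a single bond, and so does C1-C3. All four members share this bond list and the partner `C=C(C)[N+](=O)[O-]`.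

The one thing that changes is the group on N4: ethyl in `[CH2:8]=[N+:4]([O-:7])CC`, allyl in `C=CC[N+:4](=[CH2:8])[O-:7]`, cyclopropyl in `[CH2:8]=[N+:4]([O-:7])C1CC1` and (methoxycarbonyl)methyl in `[CH2:8]=[N+:4]([O-:7])CC(=O)OC`. It stands directly on N4, the atom joined to both C8 and O7. Grouping by the attaching carbon: ethyl, allyl and (methoxycarbonyl)methyl all reach N4 through a methylene carbon, and cyclopropyl reaches it through a carbon of a three-membered ring. Inside the methylene group of three, the next atom along is a plain methyl carbon in ethyl, an alkene carbon in allyl and the ester carbonyl carbon in (methoxycarbonyl)methyl.

What barrier does each member have, and does that grouping say anything? Convention for these notes: energies are given in electronic energy at ωB97M-V/def2-TZVP//B3LYP-D3(BJ)/def2-SVP in the gas phase, unless something else is named, and a barrier is counted from the separated molecules. Each member's transition state is the exo one; the endo paths are not compared here. Setting two of the methylene-linked members side by side, the barrier in electronic energy above the separated molecules at ωB97M-V/def2-TZVP//B3LYP-D3(BJ)/def2-SVP in the gas phase for the ethyl member, 8.1 kcal/mol, and that for the allyl member, 7.7 kcal/mol, are about the same. Now the remaining pair, which crosses the grouping: the barrier in electronic energy above the separated molecules at ωB97M-V/def2-TZVP//B3LYP-D3(BJ)/def2-SVP in the gas phase for the cyclopropyl member, 9.0 kcal/mol, and that for the (methoxycarbonyl)methyl member, 8.2 kcal/mol, are about the same. For the whole series the calculation gives a range of 1.3 kcal/mol between the lowest and the highest value of the barrier in electronic energy above the separated molecules at ωB97M-V/def2-TZVP//B3LYP-D3(BJ)/def2-SVP in the gas phase in the series.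

What else changes from member to member? One quantity at a time, beginning with the length of the new carbon-carbon bond. In rising order of the length of C8-C1 at the transition state: the cyclopropyl member, 2.21 Å, and the (methoxycarbonyl)methyl member, 2.22 Å, about the same; the allyl member, 2.26 Å, and the ethyl member, 2.26 Å, about the same. The new carbon-oxygen bond comes next, and the optimised structures have O7-C3 measuring 1.91 Å at the transition state of the ethyl member and O7-C3 measuring 1.92 Å at the transition state of the allyl member. Beside those stand O7-C3 measuring 1.92 Å at the transition state of the cyclopropyl member and O7-C3 measuring 1.94 Å at the transition state of the (methoxycarbonyl)methyl member.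

Now the reaction energies, taken from the relaxed molecules of each side. The calculation assigns a reaction energy for the ethyl member of -33.7 kcal/mol in electronic energy between the separate, relaxed molecules of the two sides at ωB97M-V/def2-TZVP//B3LYP-D3(BJ)/def2-SVP in the gas phase. Then comes a reaction energy for the allyl member of -35.5 kcal/mol in electronic energy between the separate, relaxed molecules of the two sides at ωB97M-V/def2-TZVP//B3LYP-D3(BJ)/def2-SVP in the gas phase. Beside it goes a reaction energy for the cyclopropyl member of -34.6 kcal/mol in electronic energy between the separate, relaxed molecules of the two sides at ωB97M-V/def2-TZVP//B3LYP-D3(BJ)/def2-SVP in the gas phase. And there is a reaction energy for the (methoxycarbonyl)methyl member of -37.2 kcal/mol in electronic energy between the separate, relaxed molecules of the two sides at ωB97M-V/def2-TZVP//B3LYP-D3(BJ)/def2-SVP in the gas phase.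

How far have the two new bonds come at the saddle point? A word on the yardstick: bond orders are Wiberg bond orders in the IAO basis, at B3LYP-D3(BJ)/def2-SVP. C8-C1 stands at 33% of its change in bond order at the transition state of the ethyl member, and O7-C3 stands at 47% of its change in bond order. Turning to the allyl member, C8-C1 stands at 33% of its change in bond order at the transition state of the allyl member, and O7-C3 stands at 47% of its change in bond order. Over at the cyclopropyl member, C8-C1 stands at 36% of its change in bond order at the transition state of the cyclopropyl member, and O7-C3 stands at 49% of its change in bond order. For the (methoxycarbonyl)methyl member, C8-C1 stands at 34% of its change in bond order at the transition state of the (methoxycarbonyl)methyl member, and O7-C3 stands at 46% of its change in bond order.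

Where does each transition state sit on its path? The transition state of the ethyl member is central, and the transition state of the cyclopropyl member is central. In the calculation, the transition state of the allyl member is early, and the transition state of the (methoxycarbonyl)methyl member is early.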